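Student: How close can one get to the barrier and the transition-state geometry of this hydrogen shift from the drawings alone?

Start with what the forecaster could see. It had the two structures, `Cc1n[cH:7][cH:3][o:5]1` and `CC1=N[CH2:7][C-:3]=[O+:5]1`, the list of bonds that change, and the method and medium of the calculation. It had no energy, no length and no bond order. The drawings say this much: a five-membered ring holds one oxygen and one nitrogen, with a methyl group on the carbon between them. H3 sits on C3, the carbon next to O5. C7 is the neighbour of C3 and is bonded to the nitrogen. In the step C3-H3 breaks and C7-H3 forms, while the ring stays closed. C7 ends up carrying two hydrogens. C3 ends up without any, drawn with a negative formal charge beside a positive O5. H3, C3 and C7 make up a ring of three atoms at the transition state.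

From there the forecaster reasoned toward an energy. It reasoned that the product gives up the cyclic conjugation of the reactant and holds a carbon with only two neighbours, so the step should cost a great deal. The forecaster thought that the barrier would lie above that cost by the reverse barrier, and that a carbene steadied by the adjacent oxygen would not rearrange freely. It expected the bridging of two adjacent ring carbons by one hydrogen to add to the cost.

On geometry, the forecaster argued that so costly a step should have a transition state like the product. It expected H3 to stand closer to C7 than to C3, with the old bond stretched and the new one largely made.

Now the calculation, geometry first. The path starts with C3-H3 at 1.09 Å at the reactant end of the path and ends with C7-H3 at 1.11 Å at the product end of the path. At the saddle point, C3-H3 at the transition state, 1.39 Å, is longer than C7-H3, 1.27 Å. To judge how far the bonds have gone one needs bond orders; the charges are IAO charges and the bond orders are of Wiberg's kind, in the IAO basis, at B3LYP-D3(BJ)/def2-SVP. The calculation gives a bond order of 0.51 for C7-H3 at the transition state and a bond order of 0.38 for C3-H3. By that count, the two forming and breaking bonds have made 59% of their change in bond order on average.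

For the energy a convention is needed: barriers are counted from the minimum at the reactant end of the path; unless something else is named they are given in electronic energy, in the gas phase, at ωB97M-V/def2-TZVP//B3LYP-D3(BJ)/def2-SVP. The calculation gives a 64.2 kcal/mol barrier in electronic energy above the minimum at the reactant end of the path at ωB97M-V/def2-TZVP//B3LYP-D3(BJ)/def2-SVP in the gas phase. It also gives a reaction energy of 52.2 kcal/mol in electronic energy between the minima at the two ends of the path at ωB97M-V/def2-TZVP//B3LYP-D3(BJ)/def2-SVP in the gas phase.

Then the guesses, one at a time. On the forming bond, the blind forecast of 1.25 Å for C7-H3 at the transition state came out 0.02 Å too short, which counts as a hit. On the breaking bond, the forecast of 1.45 Å for C3-H3 came out 0.06 Å too long, which counts as a hit. On the place of the saddle point along the path, the blind forecast that the transition state would be late does not hold: the transition state is central. On the height, the blind forecast of 82.0 kcal/mol for the barrier in electronic energy above the minimum at the reactant end of the path at ωB97M-V/def2-TZVP//B3LYP-D3(BJ)/def2-SVP in the gas phase came out 17.8 kcal/mol too high.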